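`CC(C)O[C:8]1=[CH:2][CH2:3][S:6](=O)(=O)[C@@H:9]1C`

Which bonds have to be made and broken, C3-S6 and C9-S6 among them, in `CC(C)O[C:8]1=[CH:2][CH2:3][S:6](=O)(=O)[C@@H:9]1C>>CC(C)O/[C:8]([CH:2]=[CH2:3])=[CH:9]\C.O=[S:6]=O`? The step drawn here, read from left to right, is a cheletropic loss of sulfur dioxide from a 3-sulfolene to a diene.

Which atoms make up the reactant? It is a single five-membered ring, `CC(C)O[C:8]1=[CH:2][CH2:3][S:6](=O)(=O)[C@@H:9]1C`, closed by C8, C2, C3, S6 and C9. S6 carries two oxygens, each drawn with a double bond, and is bonded to the methylene carbon C3 and to the ring carbon C9. C8 and C2 share the one carbon-carbon double bond of the ring. C8 carries an isopropoxy group through its oxygen, and C2 carries one hydrogen. C9 carries one hydrogen and a methyl group, and it is the one stereocentre drawn in the molecule.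

Which bonds change at sulfur? C3-S6 breaks and C9-S6 breaks, so S6 has lost both of its bonds to carbon. S6 departs with its two oxygens as the small molecule `O=S=O`.

Which bonds change along the carbons? C3-C2 rises to a double bond, C8-C9 rises to a double bond, and C2-C8 drops to a single bond. No bond forms between atoms that were unbonded in the reactant: C3, C2, C8 and C9 remain linked in that sequence.

What is new in the organic product? The open-chain diene `CC(C)O/[C:8]([CH:2]=[CH2:3])=[CH:9]\C` has a terminal methylene at C3 and bears the isopropoxy group on C8, at one end of the single bond between its two double bonds. Its C8-C9 double bond is drawn with a defined geometry.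

Gas phase, electronic energies, barriers from the reactant at its lowest located minimum; the geometries come from B3LYP-D3(BJ)/def2-SVP.

17.3 kcal/mol at B3LYP-D3(BJ)/def2-SVP, 22.9 kcal/mol at B3LYP-D3(BJ)/def2-TZVP: this step's barrier moves by +5.6 kcal/mol between the two. Of its class 477 steps are computed alike: for them that move has a median of +5.2 kcal/mol, and eight of ten lie between +3.7 kcal/mol and +6.3 kcal/mol: this step lies inside that span. Add the class's median to a barrier at B3LYP-D3(BJ)/def2-SVP: in eight of ten or more of these steps the sum lay within 1.5 kcal/mol of the barrier at B3LYP-D3(BJ)/def2-TZVP; on a next step of the class allow for as much. On this step itself 17.3 kcal/mol with the median added gives 22.5 kcal/mol, 0.4 kcal/mol from the 22.9 kcal/mol at B3LYP-D3(BJ)/def2-TZVP: within that allowance. With the geometries unchanged, a better level, ωB97M-V/def2-TZVP, gives this step a barrier of 31.9 kcal/mol.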